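Put the two structures side by side and look at them with no number in hand. The forecaster thought at once of a cycloaddition in which two new bonds would close a small ring in a single event. What is there to see as drawn? One molecule carries a chain of three nitrogen atoms on a benzene ring, with a trifluoromethyl group at the opposite position of that ring. The other molecule is an alkene with a carboxamide group on one of its carbons and a methylene end. Partner A is `[N-:6]=[N+:1]=[N:7]c1ccc(C(F)(F)F)cc1`, which bears N1, N6 and N7, and partner B is `[CH2:9]=[CH:2]C(N)=O`, which bears C2 and C9. In the product N7-C2 forms and N6-C9 forms, and you can trace the new ring through N7, N1, N6, C9 and C2. N7 is the nitrogen that holds the aryl group, and C2 is the carbon that holds the carboxamide group.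

How did the reasoning go on from there? The forecaster reasoned that the trifluoromethyl group would pull electron density out of the nitrogen chain. It reasoned that the carboxamide group would leave the methylene carbon as the electron-poor position of the alkene. The forecaster concluded that the filled orbital of the nitrogen chain and the empty orbital of the alkene should carry the main interaction. The forecaster expected the contact at the methylene carbon to be the tighter of the two at the saddle point. The contact at the substituted carbon was expected to be the longer one, since the forecaster thought it would profit less from charge transfer. On the height of the climb, the forecaster argued that the alkene should count as activated and that the s-cis arrangement would keep the carbonyl group conjugated. With both new contacts still long and the ring atoms not yet bent much, the forecaster judged that the saddle point would come early.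

Now to the calculation, geometry first. Where do the reacting atoms stand at the saddle point? They form a ring of five atoms, and the optimised structure has N7-C2 at 2.21 Å at the transition state. On this contact, the forecast of 2.32 Å for N7-C2 was 0.11 Å too long, which counts as a hit. For scale, you can set beside it N7-C2 at 1.46 Å at the product end of the path. The other new contact is found as N6-C9 at 1.99 Å at the transition state. The forecast of 2.12 Å for N6-C9 was 0.13 Å too long, which counts as a hit. The ring, once closed, has N6-C9 at 1.48 Å at the product end of the path.

How far have the bonds come by then? You need a convention before you can answer: by bond order is meant the Wiberg bond order in the IAO basis, by charge the IAO charge, at B3LYP-D3(BJ)/def2-SVP. At the methylene end, N6-C9 has covered 45% of the way to its product bond order at the transition state. At the substituted carbon, N7-C2 has covered 31% of the way to its product bond order. Over the pair, the two forming bonds have made 38% of their change in bond order on average. As for the course of events, along the path the bonds change in one stage. That brings you to the position of the saddle point on the path: the blind forecast that the transition state would be early holds: the transition state is early.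

Which orbitals lie closest to one another? Here the gap from the HOMO of partner B to the LUMO of partner A at B3LYP-D3(BJ)/def2-SVP, 5.2 eV, is smaller than the gap from the HOMO of partner A to the LUMO of partner B at B3LYP-D3(BJ)/def2-SVP, 5.8 eV. The flow of charge between the molecules can be read as well: partner A has taken up 0.05 e of charge at the transition state. By these measures, the forecast that the filled orbital of the nitrogen chain and the empty orbital of the alkene would carry the main interaction does not hold at this level.

What does it cost to get there? Again a convention comes before any number: energies are given in electronic energy at ωB97M-V/def2-TZVP//B3LYP-D3(BJ)/def2-SVP in the gas phase, unless something else is named, and a barrier is counted from the complex of the two partners. You can split the climb from the free molecules into its parts, and the 23.9 kcal/mol of electronic energy to distort partner A, the 7.4 kcal/mol of electronic energy to distort partner B and the electronic interaction energy of -21.0 kcal/mol between them add up to the barrier of 10.3 kcal/mol in electronic energy above the separated molecules at B3LYP-D3(BJ)/def2-SVP in the gas phase. Does a surrounding medium move that figure? In the one case, going from the gas phase to a conductor-like polarizable continuum model of acetonitrile at B3LYP-D3(BJ)/def2-SVP, in electronic energy, raises the barrier, counted from the separated molecules, by 1.5 kcal/mol. In another, going from the gas phase to the SMD (solvation model based on density) continuum model of toluene at B3LYP-D3(BJ)/def2-SVP, in electronic energy, moves the barrier, counted from the separated molecules, by 0.2 kcal/mol, which counts as about the same. Across the saddle point lies the triazoline ring, with a reaction energy in electronic energy between the minima at the two ends of the path at ωB97M-V/def2-TZVP//B3LYP-D3(BJ)/def2-SVP in the gas phase that comes to -21.0 kcal/mol. And how high is the climb from the complex? The calculation arrives at a barrier of 24.5 kcal/mol in electronic energy above the complex of the two partners at ωB97M-V/def2-TZVP//B3LYP-D3(BJ)/def2-SVP in the gas phase. Against this height, the blind forecast of 17.5 kcal/mol for the barrier in electronic energy above the complex of the two partners at ωB97M-V/def2-TZVP//B3LYP-D3(BJ)/def2-SVP in the gas phase was 7.0 kcal/mol too low.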